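`N[c:2]1o[cH:1][c:11](N)[cH:3]1>>N[C@@:2]12O[C@@H:1]1[C:11](N)=[CH:3]2` is the first reaction, and `Oc1n[cH:7][cH:5][nH]1>>OC1=[N+]=[C-:7][CH2:5]N1` is the second reaction. Do the barriers of two such reactions keep their order, and their distance from each other, on the way from electronic energy to free energy?

What is the starting molecule of the first reaction? `N[c:2]1o[cH:1][c:11](N)[cH:3]1` is a furan, a five-membered ring of one oxygen and four carbons. Two of the carbons bear an amino group. One is C2, which is bonded to the ring oxygen. The other is C11, which stands between C1 and C3. C1 and C3 carry one hydrogen each, and C1 is the second carbon bonded to the oxygen.

Which bonds change in this molecule? C2 and C1 are both neighbours of the oxygen, yet in the reactant there is no bond between them. C2-C1 forms, and it is the one bond that forms here. Nothing in the ring breaks. The double bonds of the furan move as well. C2-C3 drops to a single bond, C11-C1 drops to a single bond, and C11-C3 rises to a double bond.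

What is there at the end that was not there at the start? `N[C@@:2]12O[C@@H:1]1[C:11](N)=[CH:3]2` has two small rings that share the new carbon-carbon bond. One is a three-membered ring of the oxygen and two carbons. The other is a four-membered ring of carbons alone, and it holds the one double bond that remains. Both amino groups are still in place, one on a carbon common to both rings and one on the double bond. C2 and C1 are now drawn as stereocentres.

What is the starting molecule of the second reaction? `Oc1n[cH:7][cH:5][nH]1` is an imidazole, a five-membered ring of two nitrogens and three carbons. The carbon between the two nitrogens bears a hydroxy group. One nitrogen carries a hydrogen and the other carries none. C7 is bonded to the nitrogen that has no hydrogen, and it carries H7. C5 is bonded to the nitrogen that has one, and it carries a hydrogen of its own. C7 and C5 are direct neighbours.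

Which bonds change in this ring? H7 moves from one carbon to the next. C7-H7 breaks, C5-H7 forms, and C7-C5 drops to a single bond. At the transition state the reacting atoms C7, C5 and H7 form a ring of three atoms.

What does the product of the second reaction look like? In `OC1=[N+]=[C-:7][CH2:5]N1` C5 has become a methylene group. C7 is left with no hydrogen and is drawn with a formal negative charge. The nitrogen next to it is drawn with a formal positive charge and with a double bond to each of its two carbon neighbours. The hydroxy group and the hydrogen on the other nitrogen are untouched, and the five-membered ring is still the only ring.

Where are the two alike, and where do they part? Each begins with a five-membered heterocycle that bears groups bonded through nitrogen or oxygen, and each rearranges its atoms within one molecule. One closes a carbon-carbon bond across its ring, ends with two rings and shows no formal charge. The other passes a hydrogen between neighbouring carbons, keeps its single ring and ends with two formal charges. On the count of molecules and the part of hydrogen, one or more of the bonds that form or break in the second reaction end at a hydrogen atom, in the first reaction none does; both start from one molecule and end as one.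

At which level do the barriers stand, and from which point are they counted? All barriers here stand at ωB97M-V/def2-TZVP on geometries from B3LYP-D3(BJ)/def2-SVP in the gas phase; each barrier is counted from the minimum at the reactant end of the path. The frequencies at B3LYP-D3(BJ)/def2-SVP give the zero-point and thermal terms; the temperature is 298.15 K.

How high is each barrier in the five kinds of energy? The barrier of the first reaction, kind by kind, in kcal/mol: 75.1 (electronic energy), 72.5 (with zero-point energy), 72.5 (enthalpy), 72.6 (free energy, harmonic, 1 atm), 72.6 (free energy, low modes after Grimme, 1 M). From electronic energy to free energy, the second reaction's barrier in kcal/mol reads 72.5, 69.1 (zero-point energy added), 69.0 (enthalpy), 69.1 (free energy, harmonic, 1 atm), 69.1 (free energy, low modes after Grimme, 1 M).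

What does zero-point energy do to each? In the calculation, zero-point energy shifts the second reaction's barrier by -3.4 kcal/mol and the first reaction's by -2.6 kcal/mol; 0.8 kcal/mol lies between the two steps, and the lower one is the second reaction's.

What does the step from enthalpy to free energy bring? By the computed frequencies, going from enthalpy to free energy (harmonic, 1 atm) moves the first reaction's barrier by +0.1 kcal/mol and the second's by +0.1 kcal/mol: about the same step in both.

Where do the two zero-point steps lie among other computed reactions of their own kinds? Among the 4,051 computed reactions from one molecule with no hydrogen among the atoms whose bonds form or break the zero-point step has a median of -1.8 kcal/mol and its first and last tenth at -3.3 kcal/mol and -0.8 kcal/mol: the first reaction's, -2.6 kcal/mol, lies between these two tenths. The second reaction's zero-point step, -3.4 kcal/mol, lies between the first and the last tenth of the 2,900 computed reactions from one molecule with a hydrogen among the atoms whose bonds form or break: median -3.7 kcal/mol, first and last tenth -5.5 kcal/mol and -2.6 kcal/mol.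

What does the change of standard state do? Moving the standard state from 1 atm to 1 M leaves both free-energy barriers as they are: in each reaction one species goes in and one saddle point comes out.

What, then, becomes of order and distance between the two barriers? Side by side, the first reaction's barrier less the second's is +2.6 kcal/mol in electronic energy and +3.5 kcal/mol in free energy (low modes after Grimme, 1 M): the gap moves by less than 1.0 kcal/mol.

How does this pair stand among pairs of its kind? Here the zero-point step is the lower where a hydrogen is among the atoms whose bonds form or break, as in 81 of 100 pairs of this kind.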